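Consider first what the two structures carry at their reacting atoms. The reaction is drawn as `O=C1CC[N+:9](=[CH2:2])[N-:6]1.CC[C:5]#[CH:7]>>CC[C:5]1=[CH:7][CH2:2][N:9]2CCC(=O)[N:6]21`. In the left-hand molecule, `[CH2:2]=[N+:9]1CCC(=O)[N-:6]1`, a five-membered ring holds two adjacent nitrogen atoms. N9 bears the formal positive charge and is joined by a double bond to C2, a methylene end outside the ring. N6 bears the formal negative charge and sits next to the ring carbonyl group; two methylene groups of the ring link that carbonyl carbon to N9. In the alkyne `[CH:7]#[C:5]CC`, the triple bond runs between C7, which carries one hydrogen, and C5, which carries an ethyl group.

The step drawn here, read from left to right, is a 1,3-dipolar cycloaddition of an azomethine imine to an alkyne.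

Two bonds form, C2-C7 and N6-C5, and each joins an atom of one molecule to an atom of the other. C2-N9 drops to a single bond. C7-C5, a triple bond on the left, is a double bond on the right. The product `CC[C:5]1=[CH:7][CH2:2][N:9]2CCC(=O)[N:6]12` has two five-membered rings that share the bond between the two nitrogen atoms. The ethyl group stays on C5, now bonded to N6; the hydrogen stays on C7, now bonded to C2.

That much the drawing gives, and the remainder belongs to the calculation. Throughout, the charges are IAO charges and the bond orders are of Wiberg's kind, in the IAO basis. What follows is electronic energy at B3LYP-D3(BJ)/def2-SVP in the gas phase, with each barrier counted from the complex of the two partners, wherever nothing else is named.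

The two bonds to follow are C2-C7 and N6-C5. Once 26% of the stretch of the path in which the bonds change lies behind, the electronic energy at B3LYP-D3(BJ)/def2-SVP in the gas phase has come to 11.7 kcal/mol above the complex of the two partners; C2-C7 measures 2.27 Å (bond order 0.24), N6-C5 measures 2.46 Å (0.15).

Where does the transition state lie? The transition state is reached at 33% of the stretch of the path in which the bonds change.

How high is that saddle point? The calculation gives a barrier of 12.5 kcal/mol above the complex of the two partners, in electronic energy at B3LYP-D3(BJ)/def2-SVP in the gas phase. Beside it stands a barrier of 15.7 kcal/mol above the complex of the two partners, in electronic energy at ωB97M-V/def2-TZVP//B3LYP-D3(BJ)/def2-SVP in the gas phase.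

How far have the two new bonds come at that point? The two forming bonds have made 27% of their change in bond order at the transition state, on average: by that measure (under 40% early, over 60% late) it is early; where it lies on the way, in per cent of the stretch, is another measure.

And which of the two has come further there? At the transition state, C2-C7 is further along than N6-C5.

Do the two bonds change together or one after the other? Along the path C2-C7 changes before N6-C5. C2-C7 reaches half of its change at 41% of the stretch of the path in which the bonds change, and N6-C5 reaches half of its change at 62% of that stretch. The path has a single stage.

Then the atoms to look at are once again C2, C7, N6 and C5. Once 76% of the stretch of the path in which the bonds change lies behind, the electronic energy at B3LYP-D3(BJ)/def2-SVP in the gas phase has come to 16.2 kcal/mol below the complex of the two partners; C2-C7 measures 1.57 Å (bond order 0.95), N6-C5 measures 1.88 Å (0.70). The path goes on beyond the point at 76% of that stretch: the energy there is still 37.6 kcal/mol above the minimum at the product end of the path. The calculation finds a -53.8 kcal/mol reaction energy between the minima at the two ends of the path, in electronic energy at B3LYP-D3(BJ)/def2-SVP in the gas phase.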